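Let us read the groups around the reacting atoms in `[CH2:3]=[N+:1]=[N-:8].C[Si](C)(C)C[C:4]#[CH:6]>>C[Si](C)(C)C[C:4]1=[CH:6][CH2:3][N:1]=[N:8]1`. On the left, C3 carries two hydrogens and is bonded to N1, and N1 is bonded to N8. N1 bears the formal positive charge and N8 the formal negative charge. C3 and N8 stand at the two ends of the diazo unit, with N1 between them. On the alkyne, C6 carries one hydrogen. C4 carries a methylene group, and that methylene carries the trimethylsilyl group. What must change? Two bonds form, C3-C6 and N8-C4, and the product is a ring of five atoms. In that ring C3-N1 drops to a single bond, C3 is a ring methylene, and C4 and C6 are joined by a double bond. The step drawn here, read from left to right, is a 1,3-dipolar cycloaddition of a diazo compound to an alkyne.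

Now, what would someone predict from these drawings alone? The forecaster reasoned that the trimethylsilylmethyl group would not strongly activate the triple bond. It expected a barrier like that of a diazoalkane adding to an unactivated alkyne. The forecaster also reasoned that the diazo compound was a high-energy species, and it expected a strongly exothermic step.

Before we write any energy on the board, we agree on terms: The level is ωB97M-V/def2-TZVP//B3LYP-D3(BJ)/def2-SVP in the gas phase and the energies are given in electronic energy, unless something else is named; a barrier is counted from the separated molecules. The reacting atoms form a ring of five atoms at the saddle point, and the calculation assigns it a barrier in electronic energy above the separated molecules at ωB97M-V/def2-TZVP//B3LYP-D3(BJ)/def2-SVP in the gas phase that comes to 17.1 kcal/mol. On the height of this saddle point, the blind forecast of 17.0 kcal/mol for the barrier in electronic energy above the separated molecules at ωB97M-V/def2-TZVP//B3LYP-D3(BJ)/def2-SVP in the gas phase came out 0.1 kcal/mol too low, which counts as a hit.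

Next question: where do we start counting? The two partners can also sit together as a complex, and from that minimum we have a barrier in electronic energy above the complex of the two partners at ωB97M-V/def2-TZVP//B3LYP-D3(BJ)/def2-SVP in the gas phase that comes to 21.0 kcal/mol. We can compare the two zeros directly on the level of the geometries. Counted from the complex of the two partners the barrier in electronic energy at B3LYP-D3(BJ)/def2-SVP in the gas phase is 5.5 kcal/mol higher than counted from the separated molecules. The depth of the complex is no sharp number here: in a double-zeta basis close partners borrow each other's basis functions, and that lowers both the complex and the transition state by a few kcal/mol against the separated molecules.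

Now let us hold the structures still and change only the method applied to them. On the geometries optimised at B3LYP-D3(BJ)/def2-SVP, the saddle point's and those of the minima on both sides, the barrier in electronic energy above the separated molecules in the gas phase comes to 13.5 kcal/mol at B3LYP-D3(BJ)/def2-SVP, 17.6 kcal/mol at ωB97X-D/6-311+G(d,p), 16.8 kcal/mol at ωB97X-D/def2-SVP, 19.1 kcal/mol at ωB97X-D/def2-TZVP and 17.1 kcal/mol at ωB97M-V/def2-TZVP. Let us take the shifts one at a time. In electronic energy in the gas phase, the change from B3LYP-D3(BJ)/def2-SVP to ωB97X-D/def2-SVP//B3LYP-D3(BJ)/def2-SVP raises the barrier, counted from the separated molecules, by 3.3 kcal/mol. In electronic energy in the gas phase, the change from B3LYP-D3(BJ)/def2-SVP to ωB97X-D/6-311+G(d,p)//B3LYP-D3(BJ)/def2-SVP raises the barrier, counted from the separated molecules, by 4.1 kcal/mol. In electronic energy in the gas phase, the change from B3LYP-D3(BJ)/def2-SVP to ωB97X-D/def2-TZVP//B3LYP-D3(BJ)/def2-SVP raises the barrier, counted from the separated molecules, by 5.6 kcal/mol.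

Where does the step lead us? The step has a reaction energy of -56.8 kcal/mol in electronic energy between the separate, relaxed molecules of the two sides at ωB97M-V/def2-TZVP//B3LYP-D3(BJ)/def2-SVP in the gas phase. The blind forecast of -46.0 kcal/mol for the reaction energy in electronic energy between the separate, relaxed molecules of the two sides at ωB97M-V/def2-TZVP//B3LYP-D3(BJ)/def2-SVP in the gas phase came out 10.8 kcal/mol too high. The path has a reaction energy of -53.1 kcal/mol in electronic energy between the minima at the two ends of the path at ωB97M-V/def2-TZVP//B3LYP-D3(BJ)/def2-SVP in the gas phase. It also has a reaction energy of -49.7 kcal/mol in electronic energy between the minima at the two ends of the path at B3LYP-D3(BJ)/def2-SVP in the gas phase.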